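`Br[c:2]1[cH:5][cH:6]o[cH:3]1.O=C/[CH:7]=[CH:1]/Cl`

Start with the bonds, and keep your eye on the labels. Two bonds have to be made: C6-C1 forms and C3-C7 forms. No bond is broken outright. C6 and C3 are the two ring carbons next to the oxygen in `Br[c:2]1[cH:5][cH:6]o[cH:3]1`, and C2, the neighbour of C3, carries the bromine. C1 and C7 are the two alkene carbons of `O=C/[CH:7]=[CH:1]/Cl`; C1 holds the chlorine and C7 holds the aldehyde group. What happens to the bonds in between? C6-C5 drops to a single bond, C2-C3 drops to a single bond, C1-C7 drops to a single bond, and C5-C2 rises to a double bond. You end with the oxygen-bridged bicycle `O=C[C@@H:7]1[C@@H:3]2O[C@@H:6]([CH:5]=[C:2]2Br)[C@H:1]1Cl`.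

How are the reacting atoms arranged at the saddle point? C1, C6, C5, C2, C3 and C7 form a ring of six atoms there, the approach is exo, and the aldehyde partner is s-cis. The saddle point and the minima on both sides were optimised at B3LYP-D3(BJ)/def2-SVP in the gas phase; each other level is a single point on those geometries.

Now you can put the questions. How high is the barrier at the level of the geometries? What do the two further levels make of the same step? By how much does each of them differ from the level of the geometries?

You need a convention before any energy: energies are given in electronic energy at B3LYP-D3(BJ)/def2-SVP in the gas phase, unless something else is named, and a barrier is counted from the separated molecules. For the climb to the saddle point, on the geometries optimised at B3LYP-D3(BJ)/def2-SVP, the saddle point's and those of the minima on both sides, the barrier in electronic energy above the separated molecules in the gas phase comes to 15.8 kcal/mol at B3LYP-D3(BJ)/def2-SVP, 12.4 kcal/mol at PBE0-D3(BJ)/def2-SVP and 18.4 kcal/mol at ωB97X-D/def2-SVP.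

And the reaction energy? With the level of the geometries you get a -10.5 kcal/mol reaction energy in electronic energy between the separate, relaxed molecules of the two sides at B3LYP-D3(BJ)/def2-SVP in the gas phase. Next in line stands a -19.3 kcal/mol reaction energy in electronic energy between the separate, relaxed molecules of the two sides at PBE0-D3(BJ)/def2-SVP//B3LYP-D3(BJ)/def2-SVP in the gas phase. The remaining level yields a -16.0 kcal/mol reaction energy in electronic energy between the separate, relaxed molecules of the two sides at ωB97X-D/def2-SVP//B3LYP-D3(BJ)/def2-SVP in the gas phase.

Now set the barriers against the starting level, in the same order. For the one, going from B3LYP-D3(BJ)/def2-SVP to PBE0-D3(BJ)/def2-SVP//B3LYP-D3(BJ)/def2-SVP, in electronic energy in the gas phase, lowers the barrier, counted from the separated molecules, by 3.4 kcal/mol. For the other, going from B3LYP-D3(BJ)/def2-SVP to ωB97X-D/def2-SVP//B3LYP-D3(BJ)/def2-SVP, in electronic energy in the gas phase, raises the barrier, counted from the separated molecules, by 2.6 kcal/mol.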